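Faced with `Clc1ccc([N:8]=[N+:3]=[N-:7])cc1.c1coc([C:6]#[CH:5])n1>>Clc1ccc(-[n:8]2[n:3][n:7][c:6](-c3ncco3)[cH:5]2)cc1`, the forecaster thought that the two ends of the azide, N7 and N8, would add across the triple bond in one transition state. As drawn, from left to right, this step is a 1,3-dipolar cycloaddition of an azide to an alkyne. Partner A is `[N-:7]=[N+:3]=[N:8]c1ccc(Cl)cc1`, which bears N3, N7 and N8, and partner B is `[CH:5]#[C:6]c1ncco1`, which bears C5 and C6.

The azide chain runs from N8 through N3 to N7, and N8 carries the chlorophenyl ring. The alkyne has C5 at its open end, with a hydrogen on it, and C6 carries the oxazole ring. N8-C5 and N7-C6 are the two new bonds. With them, the three nitrogens and the two carbons close a ring of five atoms in the product, and both substituent rings stay where they were, on N8 and on C6.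

The forecaster reasoned that the chlorophenyl group should be mildly withdrawing and should conjugate with the azide. It reasoned that this would slightly lower the frontier orbitals of the azide. The oxazole ring was thought to be withdrawing too, and it should leave the alkyne somewhat activated as an acceptor. The forecaster judged that neither partner would be strongly polarised, and that the interaction would be roughly balanced. The forecaster reasoned that bringing two molecules together would cost entropy, and that the free-energy barrier would stand above the electronic one. From these points the forecaster inferred a figure for the free-energy barrier.

The forecaster pictured the two forming bonds as uneven at the transition state. The forecaster mistook N7 for the more nucleophilic end of the azide, which is the substituted N8, and C6 for the more electrophilic carbon of the alkyne, which is C5, the one farther from the withdrawing oxazole. The forecaster concluded that N7-C6 would be the shorter forming bond, and that N8-C5 would stay the longer one. The forecaster argued that forming the triazole would release a great deal of energy. It expected the forming bonds to be still long and the alkyne only moderately bent, and it concluded that the transition state would sit centrally.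

Geometry is the natural place to begin. The optimised saddle point has N8-C5 measuring 2.16 Å at the transition state. The forecast of 2.30 Å for N8-C5 proved 0.14 Å too long, which counts as a hit. At the oxazole-bearing carbon the same structure has N7-C6 measuring 2.23 Å. The forecast of 2.18 Å for N7-C6 proved 0.05 Å too short, which counts as a hit. Side by side, N8-C5 at the transition state, 2.16 Å, is shorter than N7-C6, 2.23 Å. The forecast that N7-C6 would be the shorter forming bond does not hold. The path closes with N8-C5 measuring 1.36 Å at the product end of the path and N7-C6 measuring 1.37 Å.

Energies come next. Energies are given in free energy (harmonic, 1 atm) at ωB97M-V/def2-TZVP//B3LYP-D3(BJ)/def2-SVP in the gas phase and a barrier is counted from the separated molecules, unless something else is named. The frontier orbitals of the separated partners give a first measure: the gap from the HOMO of partner A to the LUMO of partner B at B3LYP-D3(BJ)/def2-SVP, 5.1 eV, is smaller than the gap from the HOMO of partner B to the LUMO of partner A at B3LYP-D3(BJ)/def2-SVP, 5.5 eV. Bending the partners into their saddle-point shapes comes at a price, and the electronic distortion energy of partner B at B3LYP-D3(BJ)/def2-SVP in the gas phase, 9.2 kcal/mol, is smaller than that of partner A, 16.8 kcal/mol. The two distorted partners then meet with an electronic interaction energy of -11.7 kcal/mol between the two distorted partners at the transition state at B3LYP-D3(BJ)/def2-SVP in the gas phase. The 16.8 kcal/mol of electronic energy to distort partner A, the 9.2 kcal/mol of electronic energy to distort partner B and the electronic interaction energy of -11.7 kcal/mol between them add up to the barrier of 14.3 kcal/mol in electronic energy above the separated molecules at B3LYP-D3(BJ)/def2-SVP in the gas phase. Last of the barriers comes a barrier of 29.9 kcal/mol in free energy (harmonic, 1 atm) above the separated molecules at ωB97M-V/def2-TZVP//B3LYP-D3(BJ)/def2-SVP in the gas phase. The blind forecast of 36.0 kcal/mol for the barrier in free energy (harmonic, 1 atm) above the separated molecules at ωB97M-V/def2-TZVP//B3LYP-D3(BJ)/def2-SVP in the gas phase proved 6.1 kcal/mol too high. Over the whole step the calculation has a -57.6 kcal/mol reaction energy in free energy (harmonic, 1 atm) between the separate, relaxed molecules of the two sides at ωB97M-V/def2-TZVP//B3LYP-D3(BJ)/def2-SVP in the gas phase.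

The look of the saddle point is a question of bonds and charge. Here, by bond order is meant the Wiberg bond order in the IAO basis, by charge the IAO charge, at B3LYP-D3(BJ)/def2-SVP. The forming bonds show an N8-C5 bond order of 0.29 at the transition state and an N7-C6 bond order of 0.27. Within the azide and the alkyne stand an N8-N3 bond order of 1.41, an N3-N7 bond order of 2.16 and a C5-C6 bond order of 2.46. Between the partners, partner A has given up 0.03 e of charge at the transition state, and partner B has taken up 0.03 e of charge at the transition state. As for progress, N8-C5 has made 23% of its change in bond order at the transition state, and N7-C6 has made 21% of its change in bond order. The two forming bonds have made 22% of their change in bond order on average. N8-C5 and N7-C6 are about equally far along at the transition state, with a synchronicity of 0.96 at the transition state. Along the path the bonds change in one stage. The blind forecast that the transition state would be central does not hold: the saddle point is early.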